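`C[N-:3][N+:9]#[C:1]C1CCC1.C/[CH:5]=[N:8]/C`

A methyl group sits on N3 and a cyclobutyl ring on C1 of the one partner, and a methyl group sits on each of C5 and N8 of the other: `C[N-:3][N+:9]#[C:1]C1CCC1.C/[CH:5]=[N:8]/C>>C[N:3]1[N:9]=[C:1](C2CCC2)[N:8](C)[C@@H:5]1C`. N3 carries the negative charge and N9 the positive charge. As drawn, from left to right, this step is a 1,3-dipolar cycloaddition of a nitrile imine to an imine. C1-N8 and N3-C5 form, N8-C5 drops to a single bond, C1-N9 drops from a triple to a double bond, and the new ring holds N3, N9, C1, N8 and C5.

As someone who has to plan around this step, I want to know how high the barrier is. Which kind of energy does that figure mean, and from where does the count begin? Energies are given in electronic energy at ωB97M-V/def2-TZVP//B3LYP-D3(BJ)/def2-SVP in the gas phase and a barrier is counted from the separated molecules, unless something else is named. On that footing the step has a barrier of 2.8 kcal/mol above the separated molecules, in electronic energy at ωB97M-V/def2-TZVP//B3LYP-D3(BJ)/def2-SVP in the gas phase.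

Now walk through the kinds of energy at the same saddle point. Next comes a barrier of 3.8 kcal/mol above the separated molecules, in electronic energy with zero-point energy at ωB97M-V/def2-TZVP//B3LYP-D3(BJ)/def2-SVP in the gas phase. The enthalpy of activation is the heat content of the saddle point minus that of the starting molecules. In those terms the step shows a barrier of 3.4 kcal/mol above the separated molecules, in enthalpy at ωB97M-V/def2-TZVP//B3LYP-D3(BJ)/def2-SVP in the gas phase. Free energy comes next, in its harmonic form, and there the step has a barrier of 16.6 kcal/mol above the separated molecules, in free energy (harmonic, 1 atm) at ωB97M-V/def2-TZVP//B3LYP-D3(BJ)/def2-SVP in the gas phase. The barrier, counted from the separated molecules, rises by 13.8 kcal/mol when free energy (harmonic, 1 atm) takes the place of electronic energy at B3LYP-D3(BJ)/def2-SVP in the gas phase. With the low modes handled separately, the calculation arrives at a barrier of 16.9 kcal/mol above the separated molecules, in free energy (low modes after Grimme, 1 atm) at ωB97M-V/def2-TZVP//B3LYP-D3(BJ)/def2-SVP in the gas phase. A change of standard state brings us to a barrier of 15.0 kcal/mol above the separated molecules, in free energy (low modes after Grimme, 1 M) at ωB97M-V/def2-TZVP//B3LYP-D3(BJ)/def2-SVP in the gas phase.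

Every count up to here began at the separated molecules. The two partners can also settle together before they react, and that offers a second starting point. From there the saddle point carries a barrier of 9.7 kcal/mol above the complex of the two partners, in electronic energy at ωB97M-V/def2-TZVP//B3LYP-D3(BJ)/def2-SVP in the gas phase. The free-energy count from the same place, with the low modes handled as before, shows a barrier of 10.7 kcal/mol above the complex of the two partners, in free energy (low modes after Grimme, 1 atm) at ωB97M-V/def2-TZVP//B3LYP-D3(BJ)/def2-SVP in the gas phase. The two starting points can also be set side by side. Counted from the complex of the two partners the barrier in electronic energy at B3LYP-D3(BJ)/def2-SVP in the gas phase is 9.6 kcal/mol higher than counted from the separated molecules. One caution: in a basis of this size each partner borrows the other's basis functions once the two are close, which lowers the complex and the transition state by a few kcal/mol against the separated molecules (basis-set superposition).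

Now to where the step leads. The ring closure shows a reaction energy of -60.7 kcal/mol between the minima at the two ends of the path, in electronic energy at ωB97M-V/def2-TZVP//B3LYP-D3(BJ)/def2-SVP in the gas phase. The same path shows a reaction energy of -53.4 kcal/mol between the minima at the two ends of the path, in electronic energy at B3LYP-D3(BJ)/def2-SVP in the gas phase.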